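What do the structures themselves show, before any energy is asked for? The step as drawn is `C[C:1](C)=[N+:8]=[N-:6].CCC/[CH:2]=[CH:5]/C>>CCC[C@H:2]1[N:6]=[N:8][C:1](C)(C)[C@@H:5]1C`. C1 carries two methyl groups and is double-bonded to N8, which bears the formal positive charge, and the terminal N6 bears the formal negative charge. On the alkene, C2 carries a propyl group and C5 a methyl group. C1-C5 and N6-C2 form, so a five-membered ring closes. C1-N8 and C5-C2 each drop to a single bond.

The step drawn here, read from left to right, is a 1,3-dipolar cycloaddition of a diazo compound to an alkene.

What could be said of the climb from this alone? The forecaster reasoned that an alkene without polarization would be a slow partner. It thought that the alkyl groups would give only mild electronic help. The two methyl groups on C1 and the alkyl groups on the alkene should add resistance. In the forecaster's view the barrier would reflect the distortion of both fragments and the lost conjugation of the dipole. And the energy of the whole step? The forecaster expected a clear release, with two pi bonds traded for two sigma bonds. The stability of the diazo group as a dipole should trim that gain.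

How high is the saddle point, then, and counted from where? What follows is electronic energy at ωB97M-V/def2-TZVP on geometries from B3LYP-D3(BJ)/def2-SVP in the gas phase, with each barrier counted from the separated molecules, wherever nothing else is named. On that footing the calculation finds a barrier of 14.9 kcal/mol in electronic energy above the separated molecules at ωB97M-V/def2-TZVP//B3LYP-D3(BJ)/def2-SVP in the gas phase. The blind forecast of 22.0 kcal/mol for the barrier in electronic energy above the separated molecules at ωB97M-V/def2-TZVP//B3LYP-D3(BJ)/def2-SVP in the gas phase proved 7.1 kcal/mol too high.

Is that one number all there is to ask about? The two partners can also meet as a complex. Start there and the climb comes out as a barrier of 18.6 kcal/mol in electronic energy above the complex of the two partners at ωB97M-V/def2-TZVP//B3LYP-D3(BJ)/def2-SVP in the gas phase. How far apart do the two zeros lie? Counted from the complex of the two partners the barrier in electronic energy at B3LYP-D3(BJ)/def2-SVP in the gas phase is 4.8 kcal/mol higher than counted from the separated molecules. The depth of the complex is no sharp number here: in a double-zeta basis close partners borrow each other's basis functions, and that lowers both the complex and the transition state by a few kcal/mol against the separated molecules.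

What happens to the height when the structures stay and the level changes? Keeping the structures of the saddle point and of the minima on both sides as B3LYP-D3(BJ)/def2-SVP gave them, the barrier in electronic energy above the separated molecules in the gas phase is 11.8 kcal/mol at B3LYP-D3(BJ)/def2-SVP, 14.2 kcal/mol at B3LYP-D3(BJ)/def2-TZVP, 14.0 kcal/mol at M06-2X/6-311+G(d,p), 14.8 kcal/mol at ωB97X-D/def2-SVP and 14.9 kcal/mol at ωB97M-V/def2-TZVP. Set against the geometry's own level, from B3LYP-D3(BJ)/def2-SVP to B3LYP-D3(BJ)/def2-TZVP//B3LYP-D3(BJ)/def2-SVP the barrier, counted from the separated molecules, rises by 2.4 kcal/mol; both barriers are in electronic energy in the gas phase. Next, from B3LYP-D3(BJ)/def2-SVP to M06-2X/6-311+G(d,p)//B3LYP-D3(BJ)/def2-SVP the barrier, counted from the separated molecules, rises by 2.2 kcal/mol; both barriers are in electronic energy in the gas phase. And from B3LYP-D3(BJ)/def2-SVP to ωB97X-D/def2-SVP//B3LYP-D3(BJ)/def2-SVP the barrier, counted from the separated molecules, rises by 3.0 kcal/mol; both barriers are in electronic energy in the gas phase.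

Does a surrounding solvent move the climb? Going from the gas phase to a conductor-like polarizable continuum model of acetonitrile at B3LYP-D3(BJ)/def2-SVP, in electronic energy, moves the barrier, counted from the separated molecules, by 0.7 kcal/mol: the two values count as about the same, and going from the gas phase to a conductor-like polarizable continuum model of toluene at B3LYP-D3(BJ)/def2-SVP, in electronic energy, moves the barrier, counted from the separated molecules, by 0.4 kcal/mol: the two values count as about the same. Going from the gas phase to the SMD (solvation model based on density) continuum model of acetonitrile at B3LYP-D3(BJ)/def2-SVP, in electronic energy, moves the barrier, counted from the separated molecules, by 0.6 kcal/mol: the two values count as about the same, and going from the gas phase to the SMD (solvation model based on density) continuum model of toluene at B3LYP-D3(BJ)/def2-SVP, in electronic energy, moves the barrier, counted from the separated molecules, by 0.8 kcal/mol: the two values count as about the same.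

Where does the step lead? The path closes with a reaction energy of -38.9 kcal/mol in electronic energy between the minima at the two ends of the path at ωB97M-V/def2-TZVP//B3LYP-D3(BJ)/def2-SVP in the gas phase. The geometry's own level has a reaction energy of -30.2 kcal/mol in electronic energy between the minima at the two ends of the path at B3LYP-D3(BJ)/def2-SVP in the gas phase. The calculation also holds a reaction energy of -43.3 kcal/mol in electronic energy between the separate, relaxed molecules of the two sides at ωB97M-V/def2-TZVP//B3LYP-D3(BJ)/def2-SVP in the gas phase. On the balance of the two sides, the blind forecast of -34.0 kcal/mol for the reaction energy in electronic energy between the separate, relaxed molecules of the two sides at ωB97M-V/def2-TZVP//B3LYP-D3(BJ)/def2-SVP in the gas phase proved 9.3 kcal/mol too high.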